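What does this diazo compound do with this imine, and how high is the barrier of that step?

Let us begin with the groups on the reacting atoms, and read them off the drawing: `COC(=O)[C:8](C#N)=[N+:6]=[N-:2].C/[N:1]=[CH:4]/CC(F)F>>COC(=O)[C@@:8]1(C#N)[N:6]=[N:2][N:1](C)[C@@H:4]1CC(F)F`. As drawn, from left to right, this step is a 1,3-dipolar cycloaddition of a diazo compound to an imine.

In the diazo compound, the diazo carbon, C8, carries two groups: a methyl ester group and a cyano group. C8 is doubly bonded to N6, and N6 is doubly bonded to the end nitrogen, N2. N6 carries a formal positive charge and N2 a formal negative charge, and the molecule as a whole is neutral. These three atoms are the part of this molecule that reacts.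

In the imine, N1 and C4 are joined by a double bond, and these two atoms are the part that reacts. N1 carries a methyl group. C4 carries one hydrogen and a difluoroethyl group, in which a methylene is bonded to C4 and the two fluorines are on the next carbon along.

Now the bonds. Two bonds form, and each joins one molecule to the other. C8-C4 forms between the diazo carbon and the imine carbon. N2-N1 forms between the end nitrogen and the imine nitrogen. C8-N6 drops to a single bond, and C4-N1 drops to a single bond. N6 and N2 are joined by a double bond in both drawings. At the saddle point the reacting atoms form a ring of five atoms, and the ester carbonyl group is s-cis to the reacting C8-N6 bond.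

The product is a ring of five atoms, running C8, N6, N2, N1, C4, closed by the two new bonds. Its formal charges are gone, and C8 and C4 are now stereocentres.

B3LYP-D3(BJ)/def2-SVP, gas phase, for energies, geometries and harmonic frequencies alike; in this class two molecules meet at the saddle point, and both barriers count from the separated molecules. Zero-point energy is what a molecule's vibrations keep at absolute zero; a barrier takes in its change from starting point to saddle point. 20.5 kcal/mol in electronic energy, 21.7 kcal/mol with zero-point energy: a correction of +1.2 kcal/mol. 54 reactions of the class are counted: their median correction is +1.7 kcal/mol, and four of five run from +1.2 kcal/mol to +2.1 kcal/mol. For a further reaction of the class: its electronic barrier plus 1.7 kcal/mol, margin 0.5 kcal/mol: enough in at least four of five counted reactions. 20.5 kcal/mol plus 1.7 kcal/mol makes 22.2 kcal/mol; computed: 21.7 kcal/mol; the gap, 0.5 kcal/mol, lies inside the margin.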